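`Br[C:6]([CH:5]=[CH2:7])=[CH2:4].Fc1ccccc1C[CH:9]=[O:8]`

I need two new bonds, C7-C9 and C4-O8, in `Br[C:6]([CH:5]=[CH2:7])=[CH2:4].Fc1ccccc1C[CH:9]=[O:8]>>Fc1ccccc1C[C@H:9]1[CH2:7][CH:5]=[C:6](Br)[CH2:4][O:8]1`. C9-O8 drops to a single bond. C6-C4 drops to a single bond, C7-C5 drops to a single bond, and C5-C6 rises to a double bond. The bromine stays on C6, and the fluorinated benzyl group stays on C9. So the drawn product holds a ring of six atoms: C9, C7, C5, C6, C4 and O8. As drawn, from left to right, this step is a hetero-Diels-Alder reaction of a diene with a heterodienophile. The transition state is exo, and its reacting atoms form a ring of six.

How high is this step? One saddle point, yet that question is still open in two ways. Which kind of energy do I mean? From which zero do I count? I settle the terms now. The level is ωB97M-V/def2-TZVP//B3LYP-D3(BJ)/def2-SVP in the gas phase, the energies are given in electronic energy and a barrier is counted from the separated molecules, unless something else is named. On those terms, the saddle point carries a barrier that comes to 26.9 kcal/mol in electronic energy above the separated molecules at ωB97M-V/def2-TZVP//B3LYP-D3(BJ)/def2-SVP in the gas phase.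

Now I walk through the kinds of energy, one at a time. Zero-point energy comes next, and the step has a barrier that comes to 29.1 kcal/mol in electronic energy with zero-point energy above the separated molecules at ωB97M-V/def2-TZVP//B3LYP-D3(BJ)/def2-SVP in the gas phase. Enthalpy is my next stop, and there the step has a barrier that comes to 28.2 kcal/mol in enthalpy above the separated molecules at ωB97M-V/def2-TZVP//B3LYP-D3(BJ)/def2-SVP in the gas phase. Then comes free energy, and the harmonic treatment gives a barrier that comes to 42.6 kcal/mol in free energy (harmonic, 1 atm) above the separated molecules at ωB97M-V/def2-TZVP//B3LYP-D3(BJ)/def2-SVP in the gas phase. The low modes get their own treatment, and that yields a barrier that comes to 43.7 kcal/mol in free energy (low modes after Grimme, 1 atm) above the separated molecules at ωB97M-V/def2-TZVP//B3LYP-D3(BJ)/def2-SVP in the gas phase. The standard state is the pressure or concentration at which each species is taken when its free energy is quoted. With the standard state changed, the low-mode treatment brings a barrier that comes to 41.8 kcal/mol in free energy (low modes after Grimme, 1 M) above the separated molecules at ωB97M-V/def2-TZVP//B3LYP-D3(BJ)/def2-SVP in the gas phase. The harmonic treatment on that same standard state brings a barrier that comes to 40.8 kcal/mol in free energy (harmonic, 1 M) above the separated molecules at ωB97M-V/def2-TZVP//B3LYP-D3(BJ)/def2-SVP in the gas phase.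

Now the zero. So far I have counted from the separated molecules. The two molecules also form a complex, and the count can start there. Taken from the complex, the step has a barrier that comes to 28.4 kcal/mol in electronic energy above the complex of the two partners at ωB97M-V/def2-TZVP//B3LYP-D3(BJ)/def2-SVP in the gas phase. The low-mode free energy from that same zero comes as a barrier that comes to 32.2 kcal/mol in free energy (low modes after Grimme, 1 atm) above the complex of the two partners at ωB97M-V/def2-TZVP//B3LYP-D3(BJ)/def2-SVP in the gas phase. How far apart do the two zeros lie? Counted from the complex of the two partners the barrier in electronic energy at B3LYP-D3(BJ)/def2-SVP in the gas phase is 3.1 kcal/mol higher than counted from the separated molecules. One caution: in a basis of this size each partner borrows the other's basis functions once the two are close, which lowers the complex and the transition state by a few kcal/mol against the separated molecules (basis-set superposition).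

Where does the step lead? I close the ring and look at the end of the path. The path shows a reaction energy of -26.2 kcal/mol in electronic energy between the minima at the two ends of the path at B3LYP-D3(BJ)/def2-SVP in the gas phase. The step shows a reaction energy of -28.1 kcal/mol in electronic energy between the minima at the two ends of the path at ωB97M-V/def2-TZVP//B3LYP-D3(BJ)/def2-SVP in the gas phase.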